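The forecaster could see the two reactants, the product, and which bonds change between them. It saw no geometry of the saddle point and no energy. The reactants are `C=N[C:5](C)=[CH2:4]` and `C/[N:8]=[N:9]/[NH2:7]`, and the product is the single molecule `[H]/[N:7]=[N:9]/[N:8](C)[C:5](C)(N=C)[CH3:4]`.

Reading the drawings side by side is simple enough. In the reactants H7 is bonded to N7, C4 is a methylene end doubly bonded to C5, and N8 carries a methyl group. In the product H7-C4 is a new bond, N8-C5 is a new bond, and N7-H7 is lost. C5-C4 drops to a single bond. The reacting atoms H7, N7, N9, N8, C5 and C4 form a ring of six atoms at the transition state.

The forecaster reasoned that the hydrogen on N7 is only weakly acidic. It thought that the carbon-carbon double bond is not strongly activated. In the forecaster's view the nitrogen attached to C5 is a poorer helper than a true amine nitrogen would be. The forecaster also thought that making a carbon with four non-hydrogen neighbours at C5 would add to the cost. The forecaster argued that a six-membered arrangement should nevertheless come cheaper than a four-centre addition. For the hydrogen, the forecaster assumed a position roughly in the middle between N7 and C4, and it expected the hydrogen to sit somewhat closer to N7 than to C4. The forecaster expected the product to lie a little below the reactants in energy. The forecaster concluded that the transition state would be central.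

The saddle point and the energies are the RGD1 data set's: electronic energies at B3LYP-D3/TZVP in the gas phase, each side as the set optimised it, each molecule on its own. The set assigned the saddle point to this reaction with a trained classifier and reports no path followed from it at a DFT level. Bond orders (Wiberg, IAO basis) and IAO charges are ours, at B3LYP-D3(BJ)/def2-SVP on the set's geometries.

Begin with the hydrogen, which has one partner in the reactant and another in the product. The optimised saddle point has an H7-C4 distance of 1.23 Å at the transition state. On this new bond to carbon: the forecast of 1.40 Å for H7-C4 was 0.17 Å too long. On the nitrogen side of the same hydrogen the structure shows an N7-H7 distance of 1.49 Å. The forecast of 1.27 Å for N7-H7 was 0.22 Å too short.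

The other new bond is the one between nitrogen and carbon, and the geometry has an N8-C5 distance of 2.37 Å. Bond orders put the three bonds on one scale. For the hydrogen's two bonds, H7-C4 has made 62% of its change in bond order, and N7-H7 has made 66% of its change in bond order. For the heavy-atom bond, N8-C5 has made 27% of its change in bond order. The bonds that only change their order can be read in the same picture: the nitrogen chain shows an N7-N9 bond order of 1.44 and an N9-N8 bond order of 1.48, and the former alkene has a C5-C4 bond order of 1.21. Across the ring, the three forming and breaking bonds have made 52% of their change in bond order on average. As to where the saddle point stands between the two sides, the blind forecast that the transition state would be central holds: the transition state is central.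

Now the energies. The step comes with a -7.7 kcal/mol reaction energy. For the way back the calculation gives a reverse barrier of 37.5 kcal/mol above the product. In the forward direction the saddle point stands for a barrier above the separate reactants that comes to 29.8 kcal/mol. For that height, the blind forecast of 27.0 kcal/mol for the barrier was 2.8 kcal/mol too low.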